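The dipole `C/[N+:3]([CH2-:6])=[CH:4]/c1ccc(F)cc1` has a methyl group on N3, a fluorophenyl ring on C4 and a bare methylene end at C6. The alkene `FC(F)(F)[CH:5]=[CH2:2]` has a trifluoromethyl group on C5 and a bare methylene end at C2. The second alkene, `C[CH:5]=[CH2:2]`, has a methyl group on C5 in that place, and the dipole stays the same. Everything else in the two pairs is alike.

What happens to these atoms? The reaction as drawn for the trifluoromethyl member is `C/[N+:3]([CH2-:6])=[CH:4]/c1ccc(F)cc1.FC(F)(F)[CH:5]=[CH2:2]>>C[N:3]1[CH2:6][CH2:2][C@@H:5](C(F)(F)F)[C@H:4]1c1ccc(F)cc1`. Two bonds form, C4-C5 and C6-C2, and a ring of five atoms closes: N3, C4, C5, C2 and C6. The methyl member closes the same ring. The group that varies stands on C5, an atom that gains a bond. Both members are taken on the exo path.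

What should that one group do to the barrier? From the structures the forecaster reasoned that the barrier would depend chiefly on how well the alkene accepts electron density. It expected the methyl group to push a little density into the double bond. The forecaster reasoned that the trifluoromethyl group would pull density away and lower the empty orbital of the alkene. It expected that group to stabilise negative charge at C5 as well. The extra size of that group should cost little on the exo path. The forecaster concluded that the trifluoromethyl member would have the lower barrier, and it guessed how wide the gap would be.

Energies are given in electronic energy at ωB97M-V/def2-TZVP//B3LYP-D3(BJ)/def2-SVP in the gas phase and a barrier is counted from the separated molecules, unless something else is named. The blind forecast that the trifluoromethyl member would have the lower barrier holds: the barrier in electronic energy above the separated molecules at ωB97M-V/def2-TZVP//B3LYP-D3(BJ)/def2-SVP in the gas phase for the methyl member, 2.7 kcal/mol, is higher than that for the trifluoromethyl member, -1.8 kcal/mol. The barrier in electronic energy above the separated molecules at ωB97M-V/def2-TZVP//B3LYP-D3(BJ)/def2-SVP in the gas phase of the trifluoromethyl member lies 4.5 kcal/mol below that of the methyl member. On the size of that gap, the blind forecast of 4.0 kcal/mol for the gap by which the trifluoromethyl member would lie below the other, both barriers taken in electronic energy above the separated molecules at ωB97M-V/def2-TZVP//B3LYP-D3(BJ)/def2-SVP in the gas phase, came out 0.5 kcal/mol too small, which counts as a hit.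

What do the two transition states show, with the barriers in hand? By bond order is meant the Wiberg bond order in the IAO basis, by charge the IAO charge, at B3LYP-D3(BJ)/def2-SVP. The transition state is early in both members. The two members are about the same in the mean share of their change in bond order that the two forming bonds have made, the charge on C4 and the synchronicity, all at the transition state.

Where, then, do the two members part? Start at C5, the atom that carries the varied group. The charge on C5 at the transition state of the trifluoromethyl member, -0.26 e, is more negative than that at the transition state of the methyl member, -0.15 e.

What of its neighbour in the alkene? C2 is the other carbon of the double bond drawn in both reactants. The charge on C2 at the transition state of the methyl member, -0.31 e, is more negative than that at the transition state of the trifluoromethyl member, -0.27 e.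

And the end of the dipole that meets C2? C6 is the partner in the new bond C6-C2. The charge on C6 at the transition state of the trifluoromethyl member, -0.27 e, is more negative than that at the transition state of the methyl member, -0.24 e.

Where does the step end? Both members finish in the five-membered ring, `C[N:3]1[CH2:6][CH2:2][C@@H:5](C(F)(F)F)[C@H:4]1c1ccc(F)cc1` for the trifluoromethyl member and `C[N:3]1[CH2:6][CH2:2][C@@H:5](C)[C@H:4]1c1ccc(F)cc1` for the methyl member. The reaction energy in electronic energy between the separate, relaxed molecules of the two sides at ωB97M-V/def2-TZVP//B3LYP-D3(BJ)/def2-SVP in the gas phase for the trifluoromethyl member, -73.8 kcal/mol, is lower than that for the methyl member, -71.2 kcal/mol.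

The calculation holds one more pair of barriers. The barrier in electronic energy above the separated molecules at B3LYP-D3(BJ)/def2-SVP in the gas phase for the trifluoromethyl member, -5.5 kcal/mol, is lower than that for the methyl member, -0.7 kcal/mol.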